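Notes for later, on one pair of reactions.

The ring of atoms where the bonds change has six members, read off the fluoro reaction, `F[C:9]([CH:7]=[CH2:8])=[CH2:6].CNC(=O)[CH:5]=[CH2:1]>>CNC(=O)[C@@H:5]1[CH2:8][CH:7]=[C:9](F)[CH2:6][CH2:1]1`: C6, C9, C7 and C8 come from the diene, C1 and C5 from the amide. Two new bonds form, C8-C5 and C6-C1, and they close the ring. C7-C9 rises to a double bond. C8-C7 drops to a single bond, C9-C6 drops to a single bond, C5-C1 drops to a single bond.

One thing changes in the partner reaction: the group on C9. The fluorine goes and a trifluoromethyl group takes its place, giving the diene `C=CC(=C)C(F)(F)F`, while the amide `C=CC(=O)NC` stays as it is. The product is now `CNC(=O)[C@H]1CC=C(C(F)(F)F)CC1`.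

Where does the group sit? It stands directly on C9, a ring atom that forms no new bond of its own. C9 is bonded to C6, one end of the diene, and to C7, an inner carbon. C8, the other end, lies two bonds away from C9.

Open questions. How high is the barrier in each member? What happens at C6, the end right beside the group? What happens at C5, the atom meeting the far end? Where does each step finish?

Energies now: energies are given in electronic energy at ωB97M-V/def2-TZVP//B3LYP-D3(BJ)/def2-SVP in the gas phase, unless something else is named, and a barrier is counted from the separated molecules. From the fluoro member to the trifluoromethyl member the barrier in electronic energy above the separated molecules at ωB97M-V/def2-TZVP//B3LYP-D3(BJ)/def2-SVP in the gas phase goes down by 3.0 kcal/mol, from 19.1 kcal/mol to 16.1 kcal/mol.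

On to the two saddle points, shape first. The fluoro member: reacting atoms in a ring of six, endo, with the amide carbonyl s-cis to the reacting C5-C1 double bond. The trifluoromethyl member: reacting atoms in a ring of six, endo, with the amide carbonyl s-cis to the reacting C5-C1 double bond. A note on terms: bond orders are Wiberg bond orders in the IAO basis and charges are IAO charges, at B3LYP-D3(BJ)/def2-SVP. As for the place on the path, the transition state is early in both members.

The group stands beside C6, and C6 is the diene end of C6-C1. That new bond is the one to ask about now. What charge sits on C6? The charge on C6 at the transition state of the fluoro member, -0.30 e, is more negative than that at the transition state of the trifluoromethyl member, -0.24 e.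

Then the other new bond, C8-C5, seen from its amide end. At C5 the fluoro member has -0.21 e on C5 at the transition state of the fluoro member, and the trifluoromethyl member has -0.19 e on C5 at the transition state of the trifluoromethyl member.

The remaining measures of the saddle point go into one line: the two members are about the same in the mean share of their change in bond order that the two forming bonds have made, the charge on C8, the charge on C1 and the synchronicity, all at the transition state.

Now the far side of the step. The reaction energy in electronic energy between the separate, relaxed molecules of the two sides at ωB97M-V/def2-TZVP//B3LYP-D3(BJ)/def2-SVP in the gas phase for the trifluoromethyl member, -50.7 kcal/mol, is lower than that for the fluoro member, -47.3 kcal/mol.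

A further pair of barriers to keep beside the pair above: the barrier in electronic energy above the separated molecules at B3LYP-D3(BJ)/def2-SVP in the gas phase for the trifluoromethyl member, 8.9 kcal/mol, is lower than that for the fluoro member, 12.2 kcal/mol.

Does the charge on C6 go along with the barrier here?

In this pair the lower barrier in electronic energy above the separated molecules at ωB97M-V/def2-TZVP//B3LYP-D3(BJ)/def2-SVP in the gas phase goes with the less negative charge on C6 at the transition state.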